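The groups at the reacting atoms can be read straight off the drawing: `CO[C:3](C)=[C:5]=O.C1C[CH:7]=[CH:6]1>>CO[C@:3]1(C)[C:5](=O)[C@H:6]2CC[C@@H:7]12`. The step drawn here, read from left to right, is a [2+2] cycloaddition of a ketene with an alkene to a cyclobutanone.

In the ketene, C3 carries a methoxy group and a methyl group and is double-bonded to C5. C5 is also double-bonded to the ketene oxygen and has no other substituent. The alkene partner is cyclobutene, with its double bond between C6 and C7. Each of these two carbons carries one hydrogen and one methylene group of the ring, and the two methylene groups are bonded to each other. The molecules join at their double bonds: C3-C7 forms between the substituted ketene carbon and one alkene carbon, and C5-C6 forms between the central ketene carbon and the other alkene carbon. C3-C5 drops to a single bond, and C6-C7 drops to a single bond. The new ring of C3, C5, C6 and C7 is a cyclobutanone fused at C6-C7 to the ring of the alkene. C5 is now its ketone carbon, C3 a ring carbon bearing the methoxy and methyl groups, and C6 and C7 are the fusion carbons, each with its hydrogen.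

The geometries come from B3LYP-D3(BJ)/def2-SVP; the barriers, electronic energies in the gas phase, count from the separated molecules. Between M06-2X/def2-TZVP and ωB97M-V/def2-TZVP this step's barrier moves by +1.1 kcal/mol: from 7.6 kcal/mol to 8.7 kcal/mol. The class's own record, 80 steps computed alike: a median move of 0.0 kcal/mol, eight of ten from -0.7 kcal/mol to +0.5 kcal/mol: this step lies over the upper end of that span. The class's median move, 0.0 kcal/mol, is slight, and the allowance is what counts; for a next step computed alike expect the barrier at ωB97M-V/def2-TZVP within 0.7 kcal/mol of its barrier at M06-2X/def2-TZVP plus the class's median: the sum lay that near in eight of ten or more of the steps counted. This step's own barriers, 7.6 kcal/mol at M06-2X/def2-TZVP and 8.7 kcal/mol at ωB97M-V/def2-TZVP, differ by 1.1 kcal/mol; adding the median gives 7.6 kcal/mol and leaves 1.1 kcal/mol: outside the allowance. This step is itself among the 80 steps counted.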